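Look at what sits on the reacting atoms in this reaction as drawn: `C[c:8]1[n:3][n:7](C2CCCC2)[c:9](=O)[o:5]1>>C[C:8]#[N+:3][N-:7]C1CCCC1.O=[C:9]=[O:5]`. As drawn, from left to right, this step is a loss of carbon dioxide from a 1,3,4-oxadiazol-2(3H)-one to a nitrile imine. Take the reactant, `C[c:8]1[n:3][n:7](C2CCCC2)[c:9](=O)[o:5]1`, and walk round its ring, which has five atoms: O5, C8, N3, N7, C9, and back to O5. What hangs on those atoms? C8 bears a methyl group, N7 bears a cyclopentyl ring, and C9 bears a carbonyl oxygen outside the ring. N3 and O5 carry no substituent; each has its two ring neighbours and nothing beyond them. You therefore have two nitrogens side by side, N3 next to the carbon with the methyl group and N7 next to the carbonyl carbon, while O5 links that carbonyl carbon to C8. Are any formal charges drawn on this ring? None.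

Which bonds have to go? Compare the two sides atom by atom. C8-O5 breaks and N7-C9 breaks, and those two breaks split the ring into two fragments: C9 with O5 and the carbonyl oxygen, and C8 with N3 and N7, each carbon and nitrogen keeping its substituent. What does each fragment become? The fragment with C9 is `O=[C:9]=[O:5]`: C9-O5 rises to a double bond, and C9 now bears two doubly bonded oxygens and nothing else. The other fragment is `C[C:8]#[N+:3][N-:7]C1CCCC1`, an open chain of C8, N3 and N7, in which C8-N3 is a triple bond as drawn, N3 carries a formal positive charge and N7 a formal negative charge.

Geometries from B3LYP-D3(BJ)/def2-SVP; on them electronic energies in the gas phase, barriers from the reactant at its lowest located minimum. This step's barrier reads 59.1 kcal/mol at M06-2X/def2-TZVP and 60.5 kcal/mol at ωB97M-V/def2-TZVP, a move by +1.4 kcal/mol. Of its class 54 steps are computed alike: for them that move has a median of +0.7 kcal/mol, and eight of ten lie between +0.5 kcal/mol and +1.4 kcal/mol: this step lies at the upper edge of that span. The barrier at M06-2X/def2-TZVP with the class's median added came within 0.7 kcal/mol of the barrier at ωB97M-V/def2-TZVP in eight of ten or more of these steps: allow for as much on a next step of the class. On this step itself 59.1 kcal/mol with the median added gives 59.8 kcal/mol, 0.7 kcal/mol from the 60.5 kcal/mol at ωB97M-V/def2-TZVP: within that allowance; with nothing added the two barriers lie 1.4 kcal/mol apart; this step is itself among the 54 steps counted.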